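`N#C[C:7](C#N)=[CH:9][CH2:6][N:2]=[N+:3]=[N-:1]`

Two cyano groups sit on C7 of the reactant, and an azide group sits on C6, at the other end of the allylic unit: `N#C[C:7](C#N)=[CH:9][CH2:6][N:2]=[N+:3]=[N-:1]>>N#C[C:7](C#N)([CH:9]=[CH2:6])[N:1]=[N+:3]=[N-:2]`.

As drawn, from left to right, this step is a [3,3]-sigmatropic shift of an allylic azide (Winstein rearrangement).

What is each molecule? The reactant is an allylic azide: C7 is double-bonded to C9, which carries one hydrogen, and C9 is joined to the methylene carbon C6, which holds the azide group through N2. In that azide chain N3 stands in the centre with a formal plus charge, and N1 stands at the end with a formal minus charge.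

What stands on the other side? The product is an allylic azide as well: C7 carries the azide group through N1 and a vinyl group made of C9 and the methylene end C6. The formal minus charge now stands on N2, the new end of the chain.

Which bonds differ between the two sides? N1-C7 forms, a new bond at the carbon with the cyano groups. N2-C6 breaks, and C6 has no bond to nitrogen in the product. C6-C9 rises to a double bond, and C9-C7 drops to a single bond.

Each reaction energy is taken between the reactant and the product, each at its lowest located minimum; the two levels differ in how the energy is computed, not in the structures: the geometries are those of B3LYP-D3(BJ)/def2-SVP; the energies are electronic, in the gas phase.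

From B3LYP-D3(BJ)/def2-SVP to ωB97M-V/def2-TZVP this step's reaction energy goes from 14.6 kcal/mol to 11.2 kcal/mol; that is a shift of -3.4 kcal/mol.

For this class (108 counted steps), shifts run from -2.5 kcal/mol to -0.5 kcal/mol in eight cases of ten, with a median of -1.6 kcal/mol; this step, one of those counted, lies under that span.

Given a further step of the class, the estimate of the reaction energy at ωB97M-V/def2-TZVP is the value at B3LYP-D3(BJ)/def2-SVP less 1.6 kcal/mol, usually to within 1.1 kcal/mol (how far that span reaches from its median); such a margin covers the move from one level to the other and says nothing of the error left at the second.

This step by the rule: 14.6 kcal/mol less 1.6 kcal/mol comes to 13.0 kcal/mol; the value computed at ωB97M-V/def2-TZVP is 11.2 kcal/mol; the difference, 1.8 kcal/mol, is outside the margin.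

How often such an estimate holds was counted on some computed cases of the class; for further cases it may hold less often.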